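`C[C:2](C)([CH3:8])[C@:1](C)(O)[C:7](=O)O`

Let me read the drawing first. C1 carries a methyl group, a hydroxyl group, the carboxyl carbon C7 and its neighbour C2. C2 carries three methyl groups, and one of them is labelled C8. C7 holds two oxygens, as the carbon of a carboxylic acid. No hydrogen sits on C1 or on C2.

Now I write the reaction down: `C[C:2](C)([CH3:8])[C@:1](C)(O)[C:7](=O)O>>C[C:2](C)=[C:1](C)O.O=[C:7](O)[CH3:8]`.

I count the changes and commit to the count. One bond forms, two break. C8-C7 forms. C1-C7 breaks. C2-C8 breaks. C1-C2 rises to a double bond. The methyl group C8 moves from C2 to C7. C7 keeps both its oxygens and gains C8 in place of C1. The hydroxyl group stays on C1 and ends up on the new double bond. No carbon-oxygen bond is on my list, and no hydrogen moves. Two molecules come out: an enol built on C1 and C2, and acetic acid built on C7 and C8.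

Next, the ring. C8 is bonded to C2, C2 to C1, and C1 to C7. One new contact between C8 and C7 closes that chain, so the reacting atoms form a ring of four atoms.

The forecaster reasoned from these structures alone. The forecaster reasoned that a methyl group could not bridge two carbons with the ease of a hydrogen atom. It reasoned that the methyl group would have to invert or be held in an awkward spot between C2 and C7. The forecaster expected no help from the oxygens on C7. The forecaster expected the hydroxyl group on C1 to give only slight aid to the new double bond. The forecaster guessed its figure for the barrier from those costs.

The forecaster reasoned that C2-C8 should stretch first. It thought that loosening the methyl group from C2 would set the rest of the motion going. C8-C7 was expected to take form only once C8 had moved away from C2. C1-C7 was expected to give way as the double bond developed. The forecaster inferred a path in two stages from this sequence. It expected the transition state to be central.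

I turn to the calculation now, and I fix the terms. Unless something else is named, an energy here is an electronic energy at B3LYP-D3(BJ)/def2-SVP in the gas phase, and a barrier is counted from the minimum at the reactant end of the path. Bond orders are Wiberg bond orders in the IAO basis.

Where does the transition state lie? The transition state comes at 44% of the stretch of the path in which the bonds change. What do the three breaking and forming bonds look like at that spot? 44% into the stretch of the path in which the bonds change, the electronic energy at B3LYP-D3(BJ)/def2-SVP in the gas phase stands at 93.5 kcal/mol above the minimum at the reactant end of the path; C8-C7 is 1.83 Å long (bond order 0.62), C1-C7 is 1.57 Å long (0.84), C2-C8 is 2.33 Å long (0.24). The blind forecast that the transition state would be central holds: judged by how far the bond changes have come, the transition state is central.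

How high is that spot? I write the climb down as a barrier of 93.5 kcal/mol in electronic energy above the minimum at the reactant end of the path at B3LYP-D3(BJ)/def2-SVP in the gas phase. Beside it stands a barrier of 95.7 kcal/mol in electronic energy above the minimum at the reactant end of the path at ωB97M-V/def2-TZVP//B3LYP-D3(BJ)/def2-SVP in the gas phase. The height next: the blind forecast of 72.0 kcal/mol for the barrier in electronic energy above the minimum at the reactant end of the path at B3LYP-D3(BJ)/def2-SVP in the gas phase was 21.5 kcal/mol too low.

Now the timing. Do the bonds change together or one after the other? I take the three bonds in turn. C2-C8 is half changed at 33% of the stretch of the path in which the bonds change; C8-C7 is half changed at 39% of that stretch; C1-C7 is half changed at 71% of that stretch. Along the path C1-C7 lags behind C2-C8. Along the path C1-C7 lags behind C8-C7. As for the pair that shares C8, the blind forecast that C2-C8 would change before C8-C7 along the path has the numbers leaning in its favour: they put C2-C8 ahead, though not by enough on every measure for a firm call. The forecast that the path would run in two stages does not hold: along the path the bonds change in one stage.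

I move on along the path. The bond to watch now is C1-C7, and I keep C8-C7 beside it. 73% into the stretch of the path in which the bonds change, the electronic energy at B3LYP-D3(BJ)/def2-SVP in the gas phase stands at 65.2 kcal/mol above the minimum at the reactant end of the path; C8-C7 is 1.54 Å long (bond order 0.96), C1-C7 is 1.86 Å long (0.42), C2-C8 is 2.53 Å long (0.02). The point at 73% of that stretch is not the path's end: its energy stands 54.2 kcal/mol above the minimum at the product end of the path. The step carries an 11.0 kcal/mol reaction energy in electronic energy between the minima at the two ends of the path at B3LYP-D3(BJ)/def2-SVP in the gas phase.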